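`CCC/[C:5](C)=[S+:3]/[O-:9].C[C:6]#[C:8]c1ncco1`

Two bonds have to be made, C5-C8 and O9-C6, and the drawing shows none that must break: `CCC/[C:5](C)=[S+:3]/[O-:9].C[C:6]#[C:8]c1ncco1>>CCC[C@:5]1(C)[S:3][O:9][C:6](C)=[C:8]1c1ncco1`. The step drawn here, read from left to right, is a 1,3-dipolar cycloaddition of a sulfine (a thiocarbonyl oxide) to an alkyne.

Take nothing on trust and read the left side atom by atom. C5 carries a methyl group and a propyl group and is double-bonded to S3. S3 bears a formal positive charge, and O9, singly bonded to S3, bears a formal negative charge. In the partner, C6 carries a methyl group, C8 carries the oxazole ring, and C8-C6 is drawn as a triple bond.

Now the right side. C5-S3 drops to a single bond. C8-C6 is drawn there as a double bond, with its methyl group and its oxazole ring still in place. S3-O9 is drawn single on both sides. The formal charges are gone, and C5, S3, O9, C6 and C8 stand in a ring of five atoms. In that ring S3 stays bonded to C5 and to O9, and C6 stays bonded to C8; the two new bonds are what closes it.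

That much the drawing settles. For everything else the terms come now: what follows is electronic energy at B3LYP-D3(BJ)/def2-SVP in the gas phase wherever nothing else is named, with each barrier counted from the complex of the two partners. For the bonds, the bond orders are of Wiberg's kind, in the IAO basis.

Where on the path does the transition state lie? The transition state comes at 37% of the stretch of the path in which the bonds change. How long are C5-C8 and O9-C6 at that spot, and what bond orders do they carry? 37% into the stretch of the path in which the bonds change, the electronic energy at B3LYP-D3(BJ)/def2-SVP in the gas phase stands at 21.8 kcal/mol above the complex of the two partners; C5-C8 is 2.37 Å long (bond order 0.26), O9-C6 is 2.00 Å long (0.36). And how high is the climb to it? The calculation gives a barrier of 21.8 kcal/mol in electronic energy above the complex of the two partners at B3LYP-D3(BJ)/def2-SVP in the gas phase. A sceptic wants a second opinion, and it comes as a barrier of 28.1 kcal/mol in electronic energy above the complex of the two partners at ωB97M-V/def2-TZVP//B3LYP-D3(BJ)/def2-SVP in the gas phase.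

Does this transition state come early or late? Judged by how far the bond changes have come, the transition state is early. Does the path break into stages, with an intermediate between them? The path has a single stage.

Past the transition state, where do C5 and C8 stand, and O9 and C6? 77% into the stretch of the path in which the bonds change, the electronic energy at B3LYP-D3(BJ)/def2-SVP in the gas phase stands at 10.6 kcal/mol below the complex of the two partners; C5-C8 is 1.92 Å long (bond order 0.77), O9-C6 is 1.48 Å long (0.95). The point at 77% of that stretch is not the path's end: its energy stands 42.2 kcal/mol above the minimum at the product end of the path. The whole step carries a reaction energy in electronic energy between the minima at the two ends of the path at B3LYP-D3(BJ)/def2-SVP in the gas phase that comes to -52.8 kcal/mol. Oxidised sulfur needs a larger basis than def2-SVP. With the geometries unchanged, a better level, ωB97M-V/def2-TZVP, gives this step a reaction energy of -45.7 kcal/mol.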